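Exam question: describe the step `Fc1cc(F)cc(/[CH:1]=[CH:9]/[CH2:8][SiH3:2])c1>>Fc1cc(F)cc([C@H:1]([CH:9]=[CH2:8])[SiH3:2])c1` along its path, from the reactant end to the product end.

Answer: begin with the groups on the reacting atoms. In the reactant, the silyl group, Si2 with its three hydrogens, sits on the methylene carbon C8. C8 is bonded to C9, and C9 is joined by a double bond to C1. C1 carries one hydrogen and a benzene ring, and that ring bears two fluorine atoms in its two meta positions. In the product, Si2 sits on C1, which now bears four different groups: the ring, Si2, C9 and one hydrogen. It is a stereocentre as drawn. C9 carries one hydrogen on both sides of the arrow, and C8 carries two. The ring and its fluorine atoms are drawn alike on both sides, and the silyl group keeps its three hydrogens.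

Setting the two sides against each other, Si2-C1 forms and Si2-C8 breaks. C9-C1 drops to a single bond and C8-C9 rises to a double bond. Si2 therefore moves from one end of the three-carbon chain to the other, and C9 stays in the middle of that chain.

As drawn, from left to right, this step is a 1,3-silyl shift of an allylsilane.

The level is B3LYP-D3(BJ)/def2-SVP in the gas phase and the energies are given in electronic energy, unless something else is named; a barrier is counted from the minimum at the reactant end of the path. Throughout, the bond orders are of Wiberg's kind, in the IAO basis.

The atom to follow is Si2, with its contacts to C8 and C1. 50% into the stretch of the path in which the bonds change, the electronic energy at B3LYP-D3(BJ)/def2-SVP in the gas phase stands at 47.5 kcal/mol above the minimum at the reactant end of the path; Si2-C1 is 2.38 Å long (bond order 0.20), Si2-C8 is 2.39 Å long (0.24).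

Where does the transition state lie? The transition state comes at 53% of the stretch of the path in which the bonds change.

How far have Si2-C1 and Si2-C8 come by the transition state? The two forming and breaking bonds have made 52% of their change in bond order at the transition state, on average: by that measure (under 40% early, over 60% late) it is central; where it lies on the way, in per cent of the stretch, is another measure.

Which of the two has come further there? At the transition state, Si2-C8 is further along than Si2-C1.

How high is this saddle point? The step has a barrier of 47.6 kcal/mol in electronic energy above the minimum at the reactant end of the path at B3LYP-D3(BJ)/def2-SVP in the gas phase. Beside it stands a barrier of 46.8 kcal/mol in electronic energy above the minimum at the reactant end of the path at ωB97M-V/def2-TZVP//B3LYP-D3(BJ)/def2-SVP in the gas phase.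

Do Si2-C1 and Si2-C8 change together or one after the other? Along the path Si2-C1 lags behind Si2-C8. For the two bonds in turn, Si2-C8 reaches half of its change at 36% of the stretch of the path in which the bonds change, and Si2-C1 reaches half of its change at 67% of that stretch. The path runs in one stage.

Next look again at Si2-C1 and Si2-C8. 75% into the stretch of the path in which the bonds change, the electronic energy at B3LYP-D3(BJ)/def2-SVP in the gas phase stands at 39.5 kcal/mol above the minimum at the reactant end of the path; Si2-C1 is 2.13 Å long (bond order 0.57), Si2-C8 is 2.61 Å long (0.07).

At 75% of that stretch the path is not yet at its end: the energy there lies 33.1 kcal/mol above the minimum at the product end of the path. The step has a reaction energy of 6.4 kcal/mol in electronic energy between the minima at the two ends of the path at B3LYP-D3(BJ)/def2-SVP in the gas phase.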